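`COC[N+:9](=[CH2:3])[C-:1](C)/[CH:2]=[C:7](/C)[CH3:10]`

Start at the reactant end of the path, with the molecule as drawn. N9 carries the formal plus charge and is double-bonded to the methylene carbon C3. It also bears a methoxymethyl group, which reads the same on both sides of the reaction. C1, joined to N9, carries the formal minus charge and a methyl group. C1 is joined to C2, and C2 is double-bonded to C7, which holds two methyl groups. One of those methyl carbons is C10, and H10 is one of its hydrogens. The step as drawn is `COC[N+:9](=[CH2:3])[C-:1](C)/[CH:2]=[C:7](/C)[CH3:10]>>COC[N:9]([CH3:3])/[C:1](C)=[CH:2]\[C:7](C)=[CH2:10]`.

The step drawn here, read from left to right, is a [1,6] shift of hydrogen from a methyl group, cis to the dipole on the far carbon of the vinyl group, to the methylene end of a vinyl azomethine ylide, giving an N-methyl-1-aminodiene.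

On the right-hand side the former H10 sits on C3, which has become a methyl group on a neutral N9, and C1, C2, C7 and C10 make up a diene. C1 keeps its methyl group, and C7 keeps its other one. The new bond is H10-C3, and H10-C10 is lost. In the drawing, C10-C7 and C2-C1 each rise to a double bond, while C7-C2 and N9-C3 each drop to a single bond, and both formal charges are gone. The route of H10 runs from C10 through C7, C2, C1 and N9 to C3.

For the numbers, unless something else is named, an energy here is an electronic energy at B3LYP-D3(BJ)/def2-SVP in the gas phase and a barrier is counted from the minimum at the reactant end of the path. Throughout, bond orders are Wiberg bond orders in the IAO basis. The path runs in one stage.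

Where on that route does the transition state lie? The transition state lies at 38% of the stretch of the path in which the bonds change. How high is the climb to get H10 across? For this step the calculation arrives at a barrier of 2.1 kcal/mol above the minimum at the reactant end of the path, in electronic energy at B3LYP-D3(BJ)/def2-SVP in the gas phase. Beside it stands a barrier of 4.3 kcal/mol above the minimum at the reactant end of the path, in electronic energy at ωB97M-V/def2-TZVP//B3LYP-D3(BJ)/def2-SVP in the gas phase. How far have the bond changes come at the top? Judged by how far the bond changes have come at the transition state, 29% on average (under 40% early, over 60% late), the transition state is early; the per cent of the stretch says where it lies on the way, which is another measure.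

Now turn to H10, which is moving from C10 to C3. The point at 51% of the stretch of the path in which the bonds change has an electronic energy at B3LYP-D3(BJ)/def2-SVP in the gas phase of 0.3 kcal/mol below the minimum at the reactant end of the path, with 1.37 Å for H10-C3 (bond order 0.54), 1.41 Å for H10-C10 (0.39). Stay with the same two bonds, H10-C3 and H10-C10. The point at 98% of that stretch has an energy of -19.2 kcal/mol, with 1.10 Å for H10-C3 (bond order 0.88), 1.93 Å for H10-C10 (0.06). At 98% of that stretch the path is not yet at its end: the energy there lies 6.5 kcal/mol above the minimum at the product end of the path. The calculation gives a reaction energy of -25.7 kcal/mol between the minima at the two ends of the path, in electronic energy at B3LYP-D3(BJ)/def2-SVP in the gas phase.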